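Bonds to make in `Br[C:4]#[N+:1][O-:9].COC[C:8](C(F)F)=[O:2]>>COC[C@@:8]1(C(F)F)[O:9][N:1]=[C:4](Br)[O:2]1`: C4-O2 and O9-C8. Given up in exchange: one link of the double bond O2-C8, which drops to a single bond, and one link of the triple bond C4-N1, which ends up double. The step drawn here, read from left to right, is a 1,3-dipolar cycloaddition of a nitrile oxide to a carbonyl group. The nitrile oxide `[O-:9][N+:1]#[C:4]Br` is a short chain as drawn: bromine on C4, C4 triple-bonded to N1, N1 joined to O9, with a formal plus charge on N1 and a formal minus charge on O9. The partner `COC[C:8](=[O:2])C(F)F` is a ketone: C8 carries the carbonyl oxygen O2, a methoxymethyl group and a difluoromethyl group. What is new in `COC[C@@:8]1(C(F)F)[O:9][N:1]=[C:4](Br)[O:2]1` is a five-membered ring of C8, O9, N1, C4 and O2, with both formal charges gone. C4 now bears O2 beside its bromine, and C8 is a stereocentre bearing two ring oxygens. Barriers from the separated molecules, in electronic energy, in the gas phase, on geometries optimised at B3LYP-D3(BJ)/def2-SVP. Between B3LYP/def2-SVP and B3LYP-D3(BJ)/def2-SVP this step's barrier moves by -6.1 kcal/mol: from 12.3 kcal/mol to 6.2 kcal/mol. That move has a median of -5.5 kcal/mol in its class (69 steps computed alike) and runs from -6.5 kcal/mol to -4.8 kcal/mol in eight of ten: this step lies inside that span. Take the barrier at B3LYP/def2-SVP of a next step computed alike and add the median of its class; the barrier at B3LYP-D3(BJ)/def2-SVP should lie within 1.0 kcal/mol of that: in the class itself that held for eight of ten or more of the steps. On this step itself the barrier at B3LYP/def2-SVP lies 6.1 kcal/mol from the one at B3LYP-D3(BJ)/def2-SVP; the median added brings it to 6.8 kcal/mol, 0.6 kcal/mol away: within the allowance. This step is one of the 69 steps counted.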